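I have this step, `COC[NH2+:7][BH3-:8].COC[N:6]=[CH2:1]>>COC[NH:7][BH2:8].COC[NH:6][CH3:1]`, and my notes quote several barriers for one saddle point: which of them is the barrier?

Start with the bonds. H7-N6 and H8-C1 have to form, and H7-N7 and B8-H8 have to break. On the left, H7 is bonded to N7, which carries a positive formal charge, and H8 is bonded to B8, which carries a negative one. On the right, the former H7 is bonded to N6 and the former H8 to C1, and C1-N6 drops to a single bond. Each nitrogen also carries a methoxymethyl group, and that group passes through the step untouched.

The step drawn here, read from left to right, is a transfer of two hydrogens from an amine borane to an imine.

Now the open questions. How high is the saddle point above the separated molecules? What becomes of that height when another method is applied to the very same structures? And what becomes of it when the molecules are given a surrounding medium?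

A barrier is a usable number only once its conventions are named. Here, unless the sentence names something else, read every energy as electronic energy at ωB97M-V/def2-TZVP on geometries from B3LYP-D3(BJ)/def2-SVP in the gas phase and every barrier as measured from the separated molecules. On that footing, the calculation finds a 12.1 kcal/mol barrier at ωB97M-V/def2-TZVP//B3LYP-D3(BJ)/def2-SVP in the gas phase, in electronic energy, above the separated molecules.

That is one barrier of this saddle point. Now hold the structures still and change only the method behind the energy. One set of structures, the saddle point and the minima on both sides as optimised at B3LYP-D3(BJ)/def2-SVP, gives a barrier in electronic energy above the separated molecules in the gas phase of 3.4 kcal/mol at B3LYP-D3(BJ)/def2-SVP, 9.3 kcal/mol at M06-2X/6-311+G(d,p), 7.8 kcal/mol at M06-2X/6-31G(d), 10.6 kcal/mol at M06-2X/def2-TZVP and 12.1 kcal/mol at ωB97M-V/def2-TZVP.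

Each of these can also be read against the level that produced the geometry. Taking the first, set against B3LYP-D3(BJ)/def2-SVP, M06-2X/6-311+G(d,p)//B3LYP-D3(BJ)/def2-SVP raises the barrier, counted from the separated molecules, by 5.9 kcal/mol; both barriers are in electronic energy in the gas phase. For the second, set against B3LYP-D3(BJ)/def2-SVP, M06-2X/6-31G(d)//B3LYP-D3(BJ)/def2-SVP raises the barrier, counted from the separated molecules, by 4.4 kcal/mol; both barriers are in electronic energy in the gas phase. For the third, set against B3LYP-D3(BJ)/def2-SVP, M06-2X/def2-TZVP//B3LYP-D3(BJ)/def2-SVP raises the barrier, counted from the separated molecules, by 7.2 kcal/mol; both barriers are in electronic energy in the gas phase.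

Last comes the surrounding medium, in four continuum treatments covering two solvents. In the first case, at B3LYP-D3(BJ)/def2-SVP, in electronic energy, a conductor-like polarizable continuum model of acetonitrile in place of the gas phase raises the barrier, counted from the separated molecules, by 7.9 kcal/mol. In the second case, at B3LYP-D3(BJ)/def2-SVP, in electronic energy, the SMD (solvation model based on density) continuum model of acetonitrile in place of the gas phase raises the barrier, counted from the separated molecules, by 8.3 kcal/mol. In the third case, at B3LYP-D3(BJ)/def2-SVP, in electronic energy, a conductor-like polarizable continuum model of toluene in place of the gas phase raises the barrier, counted from the separated molecules, by 4.4 kcal/mol. In the fourth case, at B3LYP-D3(BJ)/def2-SVP, in electronic energy, the SMD (solvation model based on density) continuum model of toluene in place of the gas phase raises the barrier, counted from the separated molecules, by 4.0 kcal/mol.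

All of these belong to the one saddle point you asked about. And where does the step lead?

The step has a reaction energy of -35.7 kcal/mol at B3LYP-D3(BJ)/def2-SVP in the gas phase, in electronic energy, between the minima at the two ends of the path.

It also has a reaction energy of -34.1 kcal/mol at ωB97M-V/def2-TZVP//B3LYP-D3(BJ)/def2-SVP in the gas phase, in electronic energy, between the minima at the two ends of the path.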